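`O/[CH:7]=[CH:2]\[CH:4]=[CH2:9]`

Question: which bonds among C7, C2, C4 and C9 are made and unmade in `O/[CH:7]=[CH:2]\[CH:4]=[CH2:9]>>O[C@@H:7]1[CH2:9][CH:4]=[CH:2]1`, and what barrier does this step have? The bonds that change in this step: a carbon-carbon bond forms, a carbon-carbon single bond becomes a double bond and two carbon-carbon double bonds become single bonds; the members of its class, steps that start from one molecule, drawn from a public data set and recomputed here, share this pattern. For the class it counts which bonds change and which of them share an atom, nothing else in the molecule; no member has more than 10 non-hydrogen atoms.

The reactant is a neutral open chain of four carbons, a conjugated diene with a hydroxy group on one end. The chain runs C7, C2, C4, C9, with double bonds from C7 to C2 and from C4 to C9 and a single bond from C2 to C4. C7 carries the hydroxy oxygen and one hydrogen, C2 and C4 carry one hydrogen each, and C9 is a methylene end with two hydrogens. Across the double bond between C7 and C2, the hydroxy group and C4 stand cis as drawn. The two ends of the chain are the atoms that join: C7-C9 forms as a new carbon-carbon single bond. C7-C2 drops to a single bond, C4-C9 drops to a single bond, and C2-C4 rises to a double bond. The product is a cyclobutene, a four-membered carbon ring closed by the new bond, with its one double bond between C2 and C4. C7 is now a stereocentre bearing the hydroxy group and one hydrogen, and C9 is a ring methylene.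

Geometries from B3LYP-D3(BJ)/def2-SVP; on them electronic energies in the gas phase, barriers from the minimum at the reactant end of the path. From B3LYP-D3(BJ)/def2-SVP to ωB97M-V/def2-TZVP this step's barrier goes from 55.1 kcal/mol to 54.6 kcal/mol: by -0.5 kcal/mol. In its class, 388 steps computed alike, the same change comes to +1.2 kcal/mol in the median and to between -0.1 kcal/mol and +2.5 kcal/mol in eight of ten: this step lies under the lower end of that span. Here the allowance outweighs the class's median move, +1.2 kcal/mol; for a next step of this class computed alike, add the class's median to its barrier at B3LYP-D3(BJ)/def2-SVP and allow 1.3 kcal/mol either way for the barrier at ωB97M-V/def2-TZVP: in the class itself that held for eight of ten or more of the steps. This step's own barriers, 55.1 kcal/mol at B3LYP-D3(BJ)/def2-SVP and 54.6 kcal/mol at ωB97M-V/def2-TZVP, differ by 0.5 kcal/mol; adding the median gives 56.3 kcal/mol and leaves 1.7 kcal/mol: outside the allowance; on this step the median added makes the miss larger, not smaller. This step belongs to the 388 steps counted.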